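What the forecaster could see was the reaction as drawn: `COC[NH2+:6][BH3-:7].C[N:9]=[CH2:3]>>COC[NH:6][BH2:7].C[NH:9][CH3:3]`. It could also see which bonds change, and it saw no energy, length or charge from any calculation.

The step drawn here, read from left to right, is a transfer of two hydrogens from an amine borane to an imine.

Partner A is `[BH3-:7][NH2+:6]COC`, which bears H6, N6, B7 and H7, and partner B is `[CH2:3]=[N:9]C`, which bears C3 and N9. H6 sits on N6 and H7 sits on B7, and N6 is joined to B7. N6 also carries a methoxymethyl group. C3 is a methylene end, double-bonded to N9, and N9 bears a methyl group. As drawn, H6-N9 and H7-C3 form, and H6-N6 and B7-H7 break. C3-N9 drops to a single bond, and N6 stays joined to B7.

What should happen when the two partners meet? The forecaster reasoned that H7 would carry hydridic character and move to C3, the electrophilic end of the double bond. It reasoned that H6 would be protic and move to N9, the basic end. The forecaster argued that the polarities would match head to tail, so that no charge separation would have to build up.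

How high should the barrier be? The forecaster expected the methoxymethyl group on N6 to lower it, and it expected the methyl group on N9 to help that nitrogen accept the proton. The forecaster inferred a figure for the barrier from these effects.

What should the transition state look like? The forecaster reasoned that the polar carbon end would attract the hydride, so that B7-H7 should be stretched and H7-C3 should still be long. The forecaster reasoned that a downhill step should pull the transition state toward the reactants. Even so, it judged that the transition state would be central.

The energies settle the first question. Unless something else is named, an energy here is an electronic energy with zero-point energy at ωB97M-V/def2-TZVP on geometries from B3LYP-D3(BJ)/def2-SVP in the gas phase and a barrier is counted from the separated molecules. Between the two ends of the step, the calculation places a reaction energy of -28.3 kcal/mol in electronic energy with zero-point energy between the separate, relaxed molecules of the two sides at ωB97M-V/def2-TZVP//B3LYP-D3(BJ)/def2-SVP in the gas phase. A first figure for the climb is a 5.4 kcal/mol barrier in electronic energy above the separated molecules at B3LYP-D3(BJ)/def2-SVP in the gas phase. The second figure is a 12.5 kcal/mol barrier in electronic energy with zero-point energy above the separated molecules at ωB97M-V/def2-TZVP//B3LYP-D3(BJ)/def2-SVP in the gas phase. The blind forecast of 16.0 kcal/mol for the barrier in electronic energy with zero-point energy above the separated molecules at ωB97M-V/def2-TZVP//B3LYP-D3(BJ)/def2-SVP in the gas phase lies 3.5 kcal/mol over the calculated value.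

What kind of point is the saddle? The optimised structure has a single imaginary frequency of 1257i cm-1, and the path has a single stage. H6-N9 makes up 42% of the stretching of the four forming and breaking bonds in the imaginary mode, and H6-N6 makes up 41% of the stretching of the four forming and breaking bonds in the imaginary mode.

Next comes the hydrogen that leaves boron. The calculation has B7-H7 at 1.23 Å at the reactant end of the path and B7-H7 at 1.34 Å at the transition state. The forecast of 1.40 Å for B7-H7 is 0.06 Å longer than the calculated value and counts as a hit.

The same hydrogen arrives at carbon. On that side the path ends with H7-C3 at 1.11 Å at the product end of the path and passes through H7-C3 at 1.56 Å at the transition state. The forecast of 1.50 Å for H7-C3 is 0.06 Å shorter than the calculated value and counts as a hit.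

The other hydrogen, H6, stands between two nitrogens, with H6-N6 at 1.24 Å and H6-N9 at 1.35 Å.

What does it cost to bring the partners into this geometry? The electronic distortion energy of partner B at B3LYP-D3(BJ)/def2-SVP in the gas phase, 8.2 kcal/mol, is smaller than that of partner A, 27.4 kcal/mol. Against that cost stands an electronic interaction energy of -30.1 kcal/mol between the two distorted partners at the transition state at B3LYP-D3(BJ)/def2-SVP in the gas phase.

How much of the change is done at the saddle point? The charges are IAO charges and the bond orders are of Wiberg's kind, in the IAO basis, at B3LYP-D3(BJ)/def2-SVP. The four forming and breaking bonds have made 36% of their change in bond order on average at the transition state. H6-N9, H7-C3, H6-N6 and B7-H7 are about equally far along at the transition state, with a synchronicity of 0.97 at the transition state. The blind forecast that the transition state would be central does not hold: the transition state is early.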